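As drawn in `COC[C:7]1=[CH:1][C@H:4]2[CH2:6][CH2:11][C@@H:3]1[C:8](C#N)=[C:5]2C#N>>COC[c:7]1[cH:1][cH:4][c:5](C#N)[c:8](C#N)[cH:3]1.[CH2:6]=[CH2:11]`, a cyano group sits on C5 and another on C8, the two carbons of one double bond, and a methoxymethyl group sits on C7, which shares the other double bond with C1, a carbon bearing one hydrogen. These four carbons are the neighbours of the two reacting ring carbons: C5 and C1 are each bonded to C4, and C8 and C7 are each bonded to C3. C3 and C4 each carry one hydrogen, and each holds a third bond to a methylene carbon, C11 on C3 and C6 on C4. Three paths of two carbons each connect C3 and C4: through C7 and C1, through C8 and C5, and through C11 and C6. The methoxymethyl group is joined to C7 through its methylene carbon, and its oxygen carries the methyl end. In this step C4-C6 breaks and C3-C11 breaks. C6-C11 rises to a double bond, and the two methylene carbons leave as ethene. The carbocycle that remains has six ring atoms and is an arene. C3 and C4 now bear only their hydrogens outside that ring.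

Of this reaction's class 34 reactions are computed by us and summarised on a card (the numbers of one class's reactions, counted together); each is, as drawn, a retro-Diels-Alder loss of an alkene from a bicyclooctadiene to an arene; they all start from a bicyclooctadiene with cyano groups on both carbons of one double bond and a group on the other double bond. All energies here are electronic, at ωB97M-V/def2-TZVP//B3LYP-D3(BJ)/def2-SVP in the gas phase, and a barrier is measured from the minimum at the reactant end of the path. The card's barriers have a median of 36.8 kcal/mol; eight of ten lie between 36.2 kcal/mol and 37.2 kcal/mol. Tried on its own members, each left out in turn, the median of the others misses the calculated barrier by 0.4 kcal/mol on the mean; 100% of these estimates lie within two kcal/mol. Made without this reaction, the estimate is 36.8 kcal/mol. For this reaction the calculation gives a barrier of 37.2 kcal/mol. Among the card's barriers this one lies at the upper edge of the span that holds eight of ten, within 0.1 kcal/mol of that end. At 0.4 kcal/mol too low, the estimate's miss is about as large as the card's mean error of 0.4 kcal/mol. The card tells the two breaking bonds by their length: in each of its reactions the shorter one and the longer one; at the saddle point, the card has the shorter breaking bond (C3-C11 here) between 2.08 Å and 2.11 Å in eight of ten reactions and estimates 2.10 Å; calculated: 2.11 Å; the card has the longer breaking bond (C4-C6 here) between 2.12 Å and 2.16 Å in eight of ten reactions and estimates 2.13 Å; calculated: 2.13 Å.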